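`Cl[C:4](=[CH2:6])[CH:1]=[O:9].CCO[CH:5]=[CH2:3]>>CCO[C@H:5]1[O:9][CH:1]=[C:4](Cl)[CH2:6][CH2:3]1`

`F[C:4](=[CH2:6])[CH:1]=[O:9].CCO[CH:5]=[CH2:3]>>CCO[C@H:5]1[O:9][CH:1]=[C:4](F)[CH2:6][CH2:3]1`

The pair shown is made of two reactions of a single class: from left to right as drawn, a hetero-Diels-Alder reaction of a heterodiene with an alkene each time.

Both reactions start from the same alkene, the one with an ethoxy group on C5, and both use a small unsaturated aldehyde built on the chain C6, C4, C1, O9. Each left-hand side therefore holds two molecules: the alkene, with its double bond C3-C5, and the aldehyde, with a double bond at each end of its chain, C6-C4 and C1-O9. Each right-hand side holds one molecule, a six-membered ring of O9, C1, C4, C6, C3 and C5. That ring has two bonds the left-hand side lacks: C6-C3 forms between the two methylene ends, and O9-C5 forms between the aldehyde oxygen and the ethoxy-bearing carbon. C6-C4, C1-O9 and C3-C5 each drop to a single bond, and C4-C1 rises to a double bond. No pair of atoms bonded on the left comes apart.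

The one group that changes is the halogen on C4: a chlorine atom in the chloro member, a fluorine atom in the fluoro member. On the left-hand side it stands on an atom whose bonds change, next to C6, one end of the new C6-C3 bond. On the right-hand side it stands on that same atom, now a ring carbon, with C4-C1 as its double bond.

The structures of reactants and products were optimised once, at B3LYP-D3(BJ)/def2-SVP, and both levels use them; the four reaction energies are electronic energies, computed for the gas phase; reaction energies are ranked with their signs, the more negative being the lower, and not ranked at 1.0 kcal/mol or less apart; right-hand side less left-hand side, taken between the separate, relaxed molecules of the two sides: that is either member's reaction energy.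

At B3LYP-D3(BJ)/def2-SVP the chloro member shows a reaction energy of -36.4 kcal/mol, the fluoro member one of -33.5 kcal/mol: a difference of 2.9 kcal/mol, and the chloro member lies lower.

The chloro member's reaction energy at ωB97M-V/def2-TZVP amounts to -36.5 kcal/mol, the fluoro member's to -33.2 kcal/mol: a difference of 3.3 kcal/mol, and the chloro member lies lower.

The difference, the fluoro member's reaction energy less the chloro member's, is itself a reaction energy: that of a formal exchange, the fluoro member's reaction run forwards and the chloro member's run backwards.

The shifts from B3LYP-D3(BJ)/def2-SVP to ωB97M-V/def2-TZVP are -0.1 kcal/mol (the chloro member) and +0.3 kcal/mol (the fluoro member); with its sign, the difference is +2.9 kcal/mol before and +3.3 kcal/mol after the change, 0.4 kcal/mol apart.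

The count for this class covers 112 pairs built from 141 reactions: signs aside, the median is 0.7 kcal/mol for a reaction energy's shift and 0.2 kcal/mol for a difference's change, and 0.6 kcal/mol bounds the change in eight pairs out of ten; of 76 pairs with a lower member at B3LYP-D3(BJ)/def2-SVP, that member is still the lower at ωB97M-V/def2-TZVP in 74, the other one in none, and the call is too close in 2; this pair was itself counted.

If a further pair from the class is to be judged, take the difference as it stands at B3LYP-D3(BJ)/def2-SVP and use that value at ωB97M-V/def2-TZVP: eight pairs out of ten stay within 0.6 kcal/mol; of the 76 ranked pairs the ranking survives in 74; one reaction energy alone shifts by 0.7 kcal/mol in the median, at least double the 0.2 kcal/mol of a difference; whether either level is right in itself, these counts do not say.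

For this pair the rule is off by 0.4 kcal/mol, a miss within the 0.6 kcal/mol that covers eight pairs in ten; the chloro member stays the lower member, at B3LYP-D3(BJ)/def2-SVP and at ωB97M-V/def2-TZVP.

How often such an estimate holds was counted on some computed cases of the class; for further cases it may hold less often.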